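Good morning; take a pencil and draw along. We begin at the reactant end of the path, with a four-membered ring made of one sulfur and three carbons, and a trimethylsilyloxy group on one of those carbons. Here is the step as drawn: `C[Si](C)(C)O[C@@H:8]1[CH:6]=[CH:5][S:3]1>>C[Si](C)(C)O/[CH:8]=[CH:6]/[CH:5]=[S:3]`. The step drawn here, read from left to right, is a four-electron ring opening of a 2H-thiete.

Read the labels with me. In the ring, S3 is bonded to C5 and to C8, C5 and C6 share the double bond, and C6 is joined to C8 by a single bond. C8 carries one hydrogen and the oxygen of the silyl ether, and it is a stereocentre as drawn. Now look at the right-hand side. The ring is gone and you have an open chain, with S3 at one end and the oxygen-bearing C8 at the other. The double bond between C6 and C8 is drawn trans. Reading across the arrow, S3-C8 breaks. S3-C5 rises to a double bond, C6-C8 rises to a double bond, and C5-C6 drops to a single bond.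

For what comes next you need two conventions. The level is B3LYP-D3(BJ)/def2-SVP in the gas phase, the energies are given in electronic energy and a barrier is counted from the minimum at the reactant end of the path, unless something else is named. Bond orders are Wiberg bond orders in the IAO basis. The path runs in one stage.

Keep your eye on S3-C8, the bond that breaks. 1% of the way along the stretch of the path in which the bonds change, the electronic energy at B3LYP-D3(BJ)/def2-SVP in the gas phase lies 1.1 kcal/mol above the minimum at the reactant end of the path; S3-C8 measures 2.03 Å (bond order 0.83).

Where does the transition state lie? The transition state is reached at 50% of the stretch of the path in which the bonds change. How high does it stand? The calculation gives a barrier of 7.0 kcal/mol above the minimum at the reactant end of the path, in electronic energy at B3LYP-D3(BJ)/def2-SVP in the gas phase. Beside it stands a barrier of 12.6 kcal/mol above the minimum at the reactant end of the path, in electronic energy at ωB97M-V/def2-TZVP//B3LYP-D3(BJ)/def2-SVP in the gas phase.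

How far has S3-C8 come at that saddle point? Early or late is judged here by the bond order: the breaking bond has come 52% of its way at the transition state (early under 40%, late over 60%), which makes it central; the place on the way, in per cent of the stretch, is a second measure. And where along the stretch does S3-C8 reach the midpoint of its change? S3-C8 is half changed at 48% of the stretch of the path in which the bonds change.

Now cross to the other side of the transition state and look at S3-C8 once more. 97% of the way along the stretch of the path in which the bonds change, the electronic energy at B3LYP-D3(BJ)/def2-SVP in the gas phase lies 0.2 kcal/mol below the minimum at the reactant end of the path; S3-C8 measures 2.85 Å (bond order 0.17). The path goes on beyond the point at 97% of that stretch: the energy there is still 13.8 kcal/mol above the minimum at the product end of the path. For the whole step, the calculation reports a reaction energy of -14.0 kcal/mol between the minima at the two ends of the path, in electronic energy at B3LYP-D3(BJ)/def2-SVP in the gas phase.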